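Start with the drawing, class, and read the groups off it: `N#Cc1ccc([C:9]#[N+:2][S-:3])cc1.C[C:7]#[C:1]Br>>C[c:7]1[s:3][n:2][c:9](-c2ccc(C#N)cc2)[c:1]1Br`. Partner A is `N#Cc1ccc([C:9]#[N+:2][S-:3])cc1`, which bears N2, S3 and C9, and partner B is `C[C:7]#[C:1]Br`, which bears C1 and C7. On C9 you see a benzene ring with a cyano group at its para position. C9 is joined to N2 by a triple bond, and N2 links C9 to S3. N2 carries a formal positive charge and S3 a formal negative one. In the other molecule a triple bond joins C7 and C1. C7 bears a methyl group and C1 bears a bromine atom. The step drawn here, read from left to right, is a 1,3-dipolar cycloaddition of a nitrile sulfide to an alkyne. Which bonds have to form? Two of them: C9-C1 and S3-C7. The product has a ring of five atoms.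

What would you predict from the structures alone? The forecaster reasoned that the para cyano group would pull electron density from partner A and make C9 the electrophilic end. It reasoned that the methyl group on C7 would push density toward C1, so C1 should be the nucleophilic carbon. Attack of C1 on C9 should then be the main interaction. The forecaster concluded that C9-C1 would be further along than S3-C7 at the transition state. The forecaster reasoned that the large sulfur atom would leave S3-C7 long at that point. It expected C9-C1 to be the shorter of the two distances. The forecaster expected the barrier to be set by the cost of bending the two linear partners and by the entropy lost from the complex.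

Now go to the saddle point. How long are the two forming bonds there? The optimised structure has lengths of 2.37 Å for C9-C1 and 2.73 Å for S3-C7 at the transition state. The forecast of 2.15 Å for C9-C1 was 0.22 Å too short. The forecast of 2.55 Å for S3-C7 was 0.18 Å too short. For comparison, the finished ring has C9-C1 at 1.44 Å at the product end of the path and S3-C7 at 1.73 Å.

Next, a word on the bookkeeping: by bond order is meant the Wiberg bond order in the IAO basis, by charge the IAO charge, at B3LYP-D3(BJ)/def2-SVP. With that settled, how far has each new bond come? The bond order of C9-C1 at the transition state, 0.21, and that of S3-C7, 0.22, are about the same. C9-C1 has made 17% of its change in bond order at the transition state, and S3-C7 has made 19% of its change in bond order. The blind forecast that C9-C1 would be further along than S3-C7 at the transition state does not hold: at the transition state, S3-C7 and C9-C1 are about equally far along. Where does that put the structure on the path? On average the two forming bonds stand at 18% of their change in bond order at the transition state. The saddle point is early, and along the path the bonds change in one stage. And which way does charge move? Partner A has given up 0.07 e of charge at the transition state, and partner B has taken up 0.07 e of charge at the transition state.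

Now you can turn to the energies. What follows is free energy (low modes after Grimme, 1 M) at ωB97X-D/def2-TZVP on geometries from B3LYP-D3(BJ)/def2-SVP in the gas phase wherever nothing else is named, with each barrier counted from the complex of the two partners. What does it cost to bend each partner into shape? The electronic distortion energy of partner A at B3LYP-D3(BJ)/def2-SVP in the gas phase, 12.2 kcal/mol, and that of partner B, 12.8 kcal/mol, are about the same. Set against this stands an electronic interaction energy of -16.1 kcal/mol between the two distorted partners at the transition state at B3LYP-D3(BJ)/def2-SVP in the gas phase.

How high is the barrier, and does the choice of functional matter? The barrier in free energy (low modes after Grimme, 1 M) above the complex of the two partners in the gas phase, always with the saddle point and the minima on both sides as optimised at B3LYP-D3(BJ)/def2-SVP, comes to 18.0 kcal/mol at B3LYP-D3(BJ)/def2-SVP, 18.9 kcal/mol at B3LYP/6-31G(d), 17.8 kcal/mol at PBE0-D3(BJ)/def2-TZVP, 21.2 kcal/mol at ωB97X-D/def2-SVP and 22.1 kcal/mol at ωB97X-D/def2-TZVP. The blind forecast of 20.0 kcal/mol for the barrier in free energy (low modes after Grimme, 1 M) above the complex of the two partners at ωB97X-D/def2-TZVP//B3LYP-D3(BJ)/def2-SVP in the gas phase was 2.1 kcal/mol too low. And where does the step end? The path finishes with a reaction energy in free energy (low modes after Grimme, 1 M) between the minima at the two ends of the path at ωB97X-D/def2-TZVP//B3LYP-D3(BJ)/def2-SVP in the gas phase that comes to -76.2 kcal/mol.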